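Start with what the drawing shows. The open chain is `C[C-:2]=[N+:5]=[CH:3][N:9]=[C:1](C)C`. At one end stands C2, a carbon with a formal negative charge, one methyl group on it, and a double bond to N5, which carries the formal positive charge. N5 is doubly bonded on its other side to C3, a carbon with one hydrogen. C3 is singly bonded to N9, and N9 is doubly bonded to C1, which carries two methyl groups. So the five reacting atoms make a chain that runs C2, N5, C3, N9, C1, with a methyl-bearing carbon at each end.

The product is `C[C:2]1=[N:5][CH:3]=[N:9][C:1]1(C)C`, a ring of five atoms. The chain ends have been joined: C1-C2 forms, and it is the only new bond. In the ring, C1 keeps its two methyl groups and now has four single bonds, so C1-N9 drops to a single bond. Next to it, C3-N9 rises to a double bond, and C3-N5 drops to a single bond. The formal charges on C2 and N5 are gone in the product.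

That leaves several things open. How high is the climb to ring closure? Where along the bond changes does the transition state lie? Do the four bond changes go in one sweep or in separate stages? How close are C1 and C2 at each point?

Two conventions come in here. For what follows, by bond order is meant the Wiberg bond order in the IAO basis, by charge the IAO charge. Likewise, energies are given in electronic energy at B3LYP-D3(BJ)/def2-SVP in the gas phase, unless something else is named, and a barrier is counted from the minimum at the reactant end of the path.

Now walk the path from the open chain, keeping an eye on the gap between the two chain ends. The calculation finds that 1% into the stretch of the path in which the bonds change, the electronic energy at B3LYP-D3(BJ)/def2-SVP in the gas phase stands at 9.1 kcal/mol above the minimum at the reactant end of the path; C1-C2 is 2.95 Å long (bond order 0.12).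

Where is the top of the hill? According to the calculation, the transition state comes at 23% of the stretch of the path in which the bonds change. On that measure, judged by how far the bond changes have come, the transition state is early. The calculation gives an 11.2 kcal/mol barrier in electronic energy above the minimum at the reactant end of the path at B3LYP-D3(BJ)/def2-SVP in the gas phase. With the second method on the same geometries it gives a 9.3 kcal/mol barrier in electronic energy above the minimum at the reactant end of the path at ωB97M-V/def2-TZVP//B3LYP-D3(BJ)/def2-SVP in the gas phase.

Past the top, the question is how the ring bond and the three bonds around it share out the remaining path. The calculation finds that along the path the bonds change in one stage. For the new bond itself, C1-C2 is half changed at 50% of the stretch of the path in which the bonds change.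

The last thing to look at is the new bond on the product side, where the two carbon ends have come within bonding range. There the calculation finds that 75% into the stretch of the path in which the bonds change, the electronic energy at B3LYP-D3(BJ)/def2-SVP in the gas phase stands at -10.2 kcal/mol above the minimum at the reactant end of the path; C1-C2 is 1.92 Å long (bond order 0.76).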